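Two molecules stand on the left of this step, `CS[c:2]1o[cH:9][cH:8][cH:4]1` and `c1coc(C[CH:6]=[O:3])c1`. In the former, a furan ring, C2 carries the methylthio group and is bonded to the ring oxygen; C9, on the other side of that oxygen, carries a hydrogen. In the latter, C6 is an aldehyde carbon: it is double-bonded to O3, carries a hydrogen, and is attached to a methylene group that leads on to a further furan ring, whose atoms take no part in the bond changes drawn. The whole step is drawn as `CS[c:2]1o[cH:9][cH:8][cH:4]1.c1coc(C[CH:6]=[O:3])c1>>CS[C@:2]12O[C@H:9]([CH:8]=[CH:4]1)[O:3][C@@H:6]2Cc1ccco1`.

The step drawn here, read from left to right, is a hetero-Diels-Alder reaction of a diene with a heterodienophile.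

Two bonds form: C2-C6, which joins the carbon bearing the methylthio group to the aldehyde carbon, and C9-O3, which joins the aldehyde oxygen to the ring carbon bearing hydrogen. C6-O3 drops to a single bond, as do C2-C4 and C8-C9, while C4-C8 rises to a double bond. In the product the old ring oxygen still links C2 and C9, and C6 and O3 now link them as well.

The saddle point between the two sides was optimised at B3LYP-D3(BJ)/def2-SVP in the gas phase, as were the minima; it is endo, and the reacting atoms in it form a ring of six atoms. Every other level discussed here is a single point on those structures. How high does this saddle point lie above the separated molecules? How far does the figure differ from level to level, and what becomes of the energy between the two sides?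

Unless something else is named, an energy here is an electronic energy at B3LYP-D3(BJ)/def2-SVP in the gas phase and a barrier is counted from the separated molecules.

Two of the other levels differ from the level of the optimisation in the basis set alone. For the first of them, from B3LYP-D3(BJ)/def2-SVP to B3LYP-D3(BJ)/6-31G(d)//B3LYP-D3(BJ)/def2-SVP the barrier, counted from the separated molecules, moves by 0.9 kcal/mol: the two values count as about the same; both barriers are in electronic energy in the gas phase. For the second, from B3LYP-D3(BJ)/def2-SVP to B3LYP-D3(BJ)/def2-TZVP//B3LYP-D3(BJ)/def2-SVP the barrier, counted from the separated molecules, rises by 4.2 kcal/mol; both barriers are in electronic energy in the gas phase. The third level pairs that same basis set with a different functional, and from B3LYP-D3(BJ)/def2-SVP to M06-2X/def2-TZVP//B3LYP-D3(BJ)/def2-SVP the barrier, counted from the separated molecules, rises by 2.9 kcal/mol; both barriers are in electronic energy in the gas phase. The fourth returns to the basis set of the optimisation under yet another functional: from B3LYP-D3(BJ)/def2-SVP to ωB97X-D/def2-SVP//B3LYP-D3(BJ)/def2-SVP the barrier, counted from the separated molecules, rises by 1.5 kcal/mol; both barriers are in electronic energy in the gas phase.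

The barriers themselves can now be set down in that order, beginning from the level of the optimisation. With the saddle point and the minima on both sides kept as optimised at B3LYP-D3(BJ)/def2-SVP, the barrier in electronic energy above the separated molecules in the gas phase comes to 20.0 kcal/mol at B3LYP-D3(BJ)/def2-SVP, 19.1 kcal/mol at B3LYP-D3(BJ)/6-31G(d), 24.2 kcal/mol at B3LYP-D3(BJ)/def2-TZVP, 22.9 kcal/mol at M06-2X/def2-TZVP and 21.5 kcal/mol at ωB97X-D/def2-SVP.

The two ends of the step are the remaining matter. Here the calculation arrives at a 3.2 kcal/mol reaction energy at B3LYP-D3(BJ)/def2-SVP in the gas phase, in electronic energy, between the separate, relaxed molecules of the two sides. Beside it stands a 1.6 kcal/mol reaction energy at B3LYP-D3(BJ)/6-31G(d)//B3LYP-D3(BJ)/def2-SVP in the gas phase, in electronic energy, between the separate, relaxed molecules of the two sides. Next comes an 8.3 kcal/mol reaction energy at B3LYP-D3(BJ)/def2-TZVP//B3LYP-D3(BJ)/def2-SVP in the gas phase, in electronic energy, between the separate, relaxed molecules of the two sides. The remaining pair consists of a 1.0 kcal/mol reaction energy at M06-2X/def2-TZVP//B3LYP-D3(BJ)/def2-SVP in the gas phase, in electronic energy, between the separate, relaxed molecules of the two sides and a -0.3 kcal/mol reaction energy at ωB97X-D/def2-SVP//B3LYP-D3(BJ)/def2-SVP in the gas phase, in electronic energy, between the separate, relaxed molecules of the two sides.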